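I start with the bonds that `O=[C:1]=[CH:8]/[CH:4]=[C:9](/c1ccccn1)[CH:3]=[CH2:6]>>O=[C:1]1[CH2:6][CH:3]=[C:9](c2ccccn2)[CH:4]=[CH:8]1` asks of me. C1-C6 is the new bond. C6 is the methylene end of the chain, and C1 is the ketene carbon. C1-C8 drops to a single bond. C4-C9 drops to a single bond. C3-C6 drops to a single bond. C8-C4 rises to a double bond. C9-C3 rises to a double bond as well. C1 keeps its double bond to oxygen. The pyridine ring stands on C9 on both sides of the arrow. The new ring of the product has six atoms.

As drawn, from left to right, this step is a six-electron ring closure of a dienylketene to a cyclohexa-2,4-dienone.

Two questions are open for me. How high is the saddle point between these two minima? And what happens to that height when I change what I mean by energy?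

I fix the convention now: barriers are counted from the minimum at the reactant end of the path; unless something else is named they are given in electronic energy, in the gas phase, at ωB97M-V/def2-TZVP//B3LYP-D3(BJ)/def2-SVP. On that footing, this step has a barrier of 10.2 kcal/mol in electronic energy above the minimum at the reactant end of the path at ωB97M-V/def2-TZVP//B3LYP-D3(BJ)/def2-SVP in the gas phase. That is my starting number.

Now I change the kind of energy, term by term. I add the zero-point energy to both ends. The step then carries a barrier of 10.1 kcal/mol in electronic energy with zero-point energy above the minimum at the reactant end of the path at ωB97M-V/def2-TZVP//B3LYP-D3(BJ)/def2-SVP in the gas phase. I look at the shift by itself too. Going from electronic energy to electronic energy with zero-point energy at B3LYP-D3(BJ)/def2-SVP in the gas phase moves the barrier, counted from the minimum at the reactant end of the path, by 0.1 kcal/mol, which counts as about the same.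

The next term is the heat of activation: the heat taken up at constant pressure in going to the saddle point. For this step I write down a barrier of 9.4 kcal/mol in enthalpy above the minimum at the reactant end of the path at ωB97M-V/def2-TZVP//B3LYP-D3(BJ)/def2-SVP in the gas phase. I note the shift as well. Going from electronic energy to enthalpy at B3LYP-D3(BJ)/def2-SVP in the gas phase moves the barrier, counted from the minimum at the reactant end of the path, by 0.8 kcal/mol, which counts as about the same.

Now free energy. I treat every mode as harmonic. The step stands at a barrier of 11.3 kcal/mol in free energy (harmonic, 1 atm) above the minimum at the reactant end of the path at ωB97M-V/def2-TZVP//B3LYP-D3(BJ)/def2-SVP in the gas phase. I note this shift too. Going from electronic energy to free energy (harmonic, 1 atm) at B3LYP-D3(BJ)/def2-SVP in the gas phase raises the barrier, counted from the minimum at the reactant end of the path, by 1.1 kcal/mol.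

Low modes are my next stop. I replace the harmonic treatment of those modes with the one after Grimme. The saddle point now sits at a barrier of 11.0 kcal/mol in free energy (low modes after Grimme, 1 atm) above the minimum at the reactant end of the path at ωB97M-V/def2-TZVP//B3LYP-D3(BJ)/def2-SVP in the gas phase. Again I note the shift. Going from electronic energy to free energy (low modes after Grimme, 1 atm) at B3LYP-D3(BJ)/def2-SVP in the gas phase moves the barrier, counted from the minimum at the reactant end of the path, by 0.8 kcal/mol, which counts as about the same.

The standard state is my final change. With the harmonic treatment I write a barrier of 11.3 kcal/mol in free energy (harmonic, 1 M) above the minimum at the reactant end of the path at ωB97M-V/def2-TZVP//B3LYP-D3(BJ)/def2-SVP in the gas phase. With the low modes after Grimme I write a barrier of 11.0 kcal/mol in free energy (low modes after Grimme, 1 M) above the minimum at the reactant end of the path at ωB97M-V/def2-TZVP//B3LYP-D3(BJ)/def2-SVP in the gas phase.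

Where does the step lead? I turn to the product.

The step has a reaction energy in electronic energy between the minima at the two ends of the path at ωB97M-V/def2-TZVP//B3LYP-D3(BJ)/def2-SVP in the gas phase that comes to -28.4 kcal/mol.

It shows a reaction energy in electronic energy between the minima at the two ends of the path at B3LYP-D3(BJ)/def2-SVP in the gas phase that comes to -27.8 kcal/mol.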